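Which groups sit on the reacting atoms? Take the isobutyl member as drawn, `[CH2:7]=[N+:1]=[N-:9].CC(C)C[C:5]1=[CH:8]CCC1>>CC(C)C[C@:5]12CCC[C@H:8]1[CH2:7][N:1]=[N:9]2`. Its alkene is `CC(C)C[C:5]1=[CH:8]CCC1`, a five-membered carbon ring with one double bond, running from C5 to C8. Three methylene groups complete that ring and link the two alkene carbons the long way round. C5 carries the isobutyl group and no hydrogen, while C8 carries one hydrogen and no group. The other partner is diazomethane, `[CH2:7]=[N+:1]=[N-:9]`, a chain of three heavy atoms: C7 with its two hydrogens, the central N1 with a formal positive charge, and the terminal N9 with a formal negative charge.

What has to change in these structures? Two bonds form, C7-C8 and N9-C5, and both belong to the same step. The carbon with the group thus meets the terminal nitrogen, and the carbon with the hydrogen meets the carbon of diazomethane. At the transition state the reacting atoms C7, N1, N9, C5 and C8 form a ring of five atoms. C7-N1 drops to a single bond, and C8-C5 drops to a single bond. The product is `CC(C)C[C@]12CCC[C@H]1CN=N2`, in which a new five-membered ring holding both nitrogen atoms shares one edge with the old carbon ring.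

What differs from member to member? Only the group on C5. The isopropyl member starts from `CC(C)[C:5]1=[CH:8]CCC1`, the propyl member from `CCC[C:5]1=[CH:8]CCC1` and the tert-butyl member from `CC(C)(C)[C:5]1=[CH:8]CCC1`. The diazomethane partner stays the same throughout, and C8 keeps its hydrogen in all four. The varied group therefore stands directly on an atom that takes a new bond. To sort the groups, count the carbons on the atom that joins each group to C5. The propyl and isobutyl groups have one there, and both join through a methylene. The isopropyl group has two, with one hydrogen left on the joining atom. The tert-butyl group has three, with no hydrogen left. The isobutyl group parts from the propyl group one atom out, where its chain branches into two methyl groups.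

What might each group do to the barrier? The forecaster reasoned that these simple alkyl groups would act almost alike electronically. It thought that the order would then depend on how much each group would press on C5 as the dipole came in. The forecaster reasoned that a tert-butyl group would always turn one methyl toward the dipole. It thought that this methyl would hinder the forming N9-C5 bond and would cost the highest barrier. The forecaster argued that the isopropyl group would cost less with one hydrogen free to face the dipole. The forecaster expected that propyl and isobutyl would leave C5 with almost identical surroundings. It reasoned that the isobutyl branch would add a small cost when the chain had to turn away. The barriers should then rise with branching at the carbon next to C5, with propyl lowest, isobutyl next, isopropyl above that and tert-butyl highest.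

How high are the barriers? Unless something else is named, barriers are counted from the separated molecules and given in electronic energy, in the gas phase, at ωB97M-V/def2-TZVP//B3LYP-D3(BJ)/def2-SVP. The blind forecast that the barriers would rise in the order the propyl member, the isobutyl member, the isopropyl member and the tert-butyl member stays open: the calculation does not settle it: in rising order of the barrier in electronic energy above the separated molecules at ωB97M-V/def2-TZVP//B3LYP-D3(BJ)/def2-SVP in the gas phase: the isobutyl member, 17.4 kcal/mol, and the tert-butyl member, 17.6 kcal/mol, and the propyl member, 17.7 kcal/mol, and the isopropyl member, 18.2 kcal/mol, about the same. Over the four members the calculation finds a range of 0.8 kcal/mol between the lowest and the highest value of the barrier in electronic energy above the separated molecules at ωB97M-V/def2-TZVP//B3LYP-D3(BJ)/def2-SVP in the gas phase in the series.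

Does the reaction energy change from member to member along with the barrier? In rising order of the reaction energy in electronic energy between the separate, relaxed molecules of the two sides at ωB97M-V/def2-TZVP//B3LYP-D3(BJ)/def2-SVP in the gas phase: the isopropyl member, -41.9 kcal/mol, and the propyl member, -41.8 kcal/mol, and the tert-butyl member, -41.6 kcal/mol, about the same; the isobutyl member, -39.6 kcal/mol.

Now the saddle points themselves, starting with the scale for their bonds and atoms. The charges are IAO charges and the bond orders are of Wiberg's kind, in the IAO basis, at B3LYP-D3(BJ)/def2-SVP. Where on the path do these saddle points stand? The transition state is early in all four members.

How far have the two new bonds come in each member? C7-C8 has covered 35% of the way to its product bond order at the transition state of the isobutyl member, and N9-C5 has covered 28% of the way to its product bond order. C7-C8 has covered 34% of the way to its product bond order at the transition state of the isopropyl member, and N9-C5 has covered 27% of the way to its product bond order. The calculation also finds that C7-C8 has covered 34% of the way to its product bond order at the transition state of the propyl member, and that N9-C5 has covered 28% of the way to its product bond order. With the tert-butyl group on C5, C7-C8 has covered 34% of the way to its product bond order at the transition state of the tert-butyl member, and N9-C5 has covered 27% of the way to its product bond order.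

Where does the charge sit at these saddle points? At C7 the optimised structures show a charge of -0.29 e on C7 at the transition state of the isobutyl member and a charge of -0.29 e on C7 at the transition state of the tert-butyl member. C5 carries the group that varies. The next quantity to ask about is the charge on that atom. The calculation places there a charge of -0.01 e on C5 at the transition state of the isobutyl member, a charge of -0.01 e on C5 at the transition state of the isopropyl member and a charge of -0.01 e on C5 at the transition state of the propyl member. The remaining member has a charge of -0.02 e on C5 at the transition state of the tert-butyl member.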